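In `N#CC[C:9]#[N+:2][S-:4].N#CC[N:6]=[CH2:1]>>N#CC[C:9]1=[N:2][S:4][N:6](CC#N)[CH2:1]1` two bonds have to be made, C9-C1 and S4-N6, and no bond has to be broken outright. The step drawn here, read from left to right, is a 1,3-dipolar cycloaddition of a nitrile sulfide to an imine. This way round is one of two ways in which these two partners could add; calculation alone does not settle which way such partners take in an experiment. The nitrile sulfide `N#CC[C:9]#[N+:2][S-:4]` is drawn with a triple bond C9-N2, a formal positive charge on N2 and a formal negative charge on S4, and C9 carries a cyanomethyl group, a methylene carbon bearing a cyano group. S4 bears no substituent beyond N2. The imine `[CH2:1]=[N:6]CC#N` has the double bond C1-N6, with a methylene end at C1 and a second cyanomethyl group on N6. The new bond C9-C1 joins the nitrile carbon to that methylene carbon, and the new bond S4-N6 joins the terminal sulfur to the imine nitrogen. C9-N2 drops to a double bond, and C1-N6 drops to a single bond. The formal charges on N2 and S4 are gone on the product side. The product `N#CC[C:9]1=[N:2][S:4][N:6](CC#N)[CH2:1]1` is one uncharged five-membered ring built from C9, N2, S4, N6 and C1. In it, N6 is an amine-type nitrogen with three single bonds, one of them to S4 and one to C1, and C9 is an imine-type carbon, double-bonded to N2 and single-bonded to C1. A single level serves throughout, B3LYP-D3(BJ)/def2-SVP in the gas phase, for geometries and harmonic frequencies too; in this class two molecules become one; for both reaction energies the reactant side's energy is taken off the product side's: a difference between the separate, relaxed molecules of the two sides; free energies are for ideal gases at 298.15 K, each species at 1 atm. This step's reaction energy: -37.3 kcal/mol in electronic energy, -19.8 kcal/mol in free energy; the correction is +17.5 kcal/mol. By itself the entropy term is +15.0 kcal/mol: of two molecules' translation and rotation only one molecule's is left in the product; zero-point energy and thermal enthalpy make up the other +2.5 kcal/mol of the correction. Leaving the class aside and counting all 22,021 computed steps in which two molecules become one, none larger than 28 non-hydrogen atoms, the corrections centre on a median of +18.1 kcal/mol, with four in five between +16.1 kcal/mol and +19.7 kcal/mol; without a class to go by, the estimate is the electronic reaction energy plus 18.1 kcal/mol, give or take 2.0 kcal/mol. That count is mostly of cycloadditions, though, and a whole class of any kind can lie outside its margin, often at about 15 kcal/mol. Within the class, over 69 counted steps, the correction has its median at +17.5 kcal/mol; +15.9 kcal/mol to +18.8 kcal/mol holds four of five; this step's own correction lies inside that range. Knowing the class sharpens the estimate: add 17.5 kcal/mol to the electronic reaction energy of a further step to reach the one in free energy, margin 1.6 kcal/mol (how far that range reaches from its median); a margin here is on the correction alone, not on the reaction energy's own accuracy. On this step the coarser rule gives -19.2 kcal/mol against -19.8 kcal/mol computed: 0.6 kcal/mol apart, inside the coarser rule's margin of 2.0 kcal/mol. With the class's median, -37.3 kcal/mol plus 17.5 kcal/mol, the estimate for this step, -19.8 kcal/mol, meets the computed value to the tenth; on this step the class's rule is the closer of the two. With the geometries unchanged, a better level, ωB97M-V/def2-TZVP, gives this step an electronic reaction energy of -46.1 kcal/mol.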